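In `C[Si](C)(C)O[C:3]1=[CH:5][CH2:8][S:4](=O)(=O)[CH2:2]1>>C[Si](C)(C)O[C:3]([CH:5]=[CH2:8])=[CH2:2].O=[S:4]=O`, S4 carries two oxygen atoms and is bonded to two methylene carbons, C2 and C8, while a trimethylsilyloxy group stands on C3.

The step drawn here, read from left to right, is a cheletropic loss of sulfur dioxide from a 3-sulfolene to a diene.

What is the reactant? It is a ring of five atoms: C3, C5, C8, S4 and C2 in that sequence, closed by the bond from C2 back to C3. The one carbon-carbon double bond of the ring is C5-C3. C3 bears the trimethylsilyloxy group through its oxygen, and the silicon of that group carries three methyl groups. C5 bears one hydrogen. C8 and C2 bear two hydrogens each.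

Which bonds are lost? Two bonds break, and both are bonds to sulfur: C8-S4 and C2-S4. The two sulfur-oxygen double bonds are drawn on both sides of the arrow.

What changes among the carbons? The four carbons C2, C3, C5 and C8 are linked by three bonds, and each of the three changes its order as drawn. C8-C5 rises to a double bond. C3-C2 rises to a double bond. C5-C3 drops to a single bond.

What stays as it was? The trimethylsilyloxy group is drawn unchanged, and no hydrogen changes its carbon.

What is new in the products? The organic product is an open chain with two carbon-carbon double bonds, and C2 and C8 are now its two methylene ends. The second product is sulfur dioxide, which holds S4 and its two oxygen atoms.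

In this class one molecule passes through the saddle point; level, geometries and harmonic frequencies: B3LYP-D3(BJ)/def2-SVP, gas phase; both barriers count from the reactant at its lowest located minimum. Added here is the change in zero-point energy, the energy that a molecule's vibrations keep even at absolute zero. 15.8 kcal/mol in electronic energy, 14.1 kcal/mol with zero-point energy: a correction of -1.7 kcal/mol. In the 488 reactions counted for this class the median correction is -2.0 kcal/mol, four in five from -2.2 kcal/mol to -1.7 kcal/mol. For a further reaction of the class: its electronic barrier less 2.0 kcal/mol, margin 0.3 kcal/mol: enough in at least four of five counted reactions. 15.8 kcal/mol less 2.0 kcal/mol leaves 13.8 kcal/mol; computed: 14.1 kcal/mol; the gap, 0.3 kcal/mol, lies inside the margin. On the same geometries the more reliable ωB97M-V/def2-TZVP gives this step an electronic barrier of 31.3 kcal/mol.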